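The bonds to be made and broken can be read from `C[c:10]1[n:11][cH:8][cH:4][n:7][n:3]1.CC(C)O[CH:2]=[CH2:9]>>CC(C)O[C@H:2]1[C@@H:4]2[CH:8]=[N:11][C@@:10](C)([N:3]=[N:7]2)[CH2:9]1`: C10-C9 and C4-C2 form. The step drawn here, read from left to right, is a Diels-Alder reaction of an azine with an alkene or allene. The azine is a methyl-substituted triazine, a six-membered ring of three carbons and three nitrogens in which two of the nitrogens are adjacent. The alkene is isopropyl vinyl ether. The product is one bicyclic molecule with C10 and C4 as its bridgeheads and three bridges of two atoms each. In the bridge of N3 and N7, N3-N7 rises to a double bond. In the bridge of N11 and C8, N11-C8 rises to a double bond. The third bridge is the former alkene, where C9-C2 drops to a single bond. In the former azine ring, C10-N3, C10-N11, N7-C4 and C8-C4 each drop to a single bond. No bond is drawn as broken outright. At the reacting atoms, C10 carries the methyl group, C4 a hydrogen, C2 the isopropoxy group and a hydrogen, and C9 two hydrogens. C2, C4 and C10 are drawn as stereocentres in the product. Both reaction energies are taken between the separate, relaxed molecules of the two sides, the reactant side's energy being taken off the product side's; the geometries, the harmonic frequencies and the energies all come from one level, B3LYP-D3(BJ)/def2-SVP in the gas phase; throughout this class two molecules become one. A correction of +3.7 kcal/mol leads from this step's reaction energy of -10.2 kcal/mol in electronic energy to -6.5 kcal/mol with zero-point energy. The correction is a change in zero-point energy, the energy that every vibration keeps even at absolute zero: two molecules end as one, so free motion has turned into further vibrations, and the product side holds more zero-point energy. Over 22,029 computed steps of every class in which two molecules become one (up to 28 non-hydrogen atoms), around a median of +4.5 kcal/mol, four in five of the corrections lie from +3.4 kcal/mol to +5.6 kcal/mol; a step of an unknown class can go by this: add 4.5 kcal/mol to its electronic reaction energy, give or take 1.1 kcal/mol. That margin comes from the classes counted, most of them cycloadditions, and holds less often outside them. The 586 steps counted for this class have their median correction at +4.1 kcal/mol, and four in five of the corrections lie between +3.6 kcal/mol and +4.6 kcal/mol; this step's own correction lies inside that range. The reaction energy with zero-point energy of a further step of this class is estimated by its electronic reaction energy plus 4.1 kcal/mol, the margin being 0.5 kcal/mol (how far that range reaches from its median); both margins are on the correction between the two kinds of energy, neither on the level's own error. For this step the coarser estimate is -5.7 kcal/mol, the computed value -6.5 kcal/mol: 0.8 kcal/mol away, inside the coarser rule's margin of 1.1 kcal/mol. With the class known, -10.2 kcal/mol plus 4.1 kcal/mol comes to -6.1 kcal/mol, which leaves 0.4 kcal/mol to the computed -6.5 kcal/mol, inside the class's margin of 0.5 kcal/mol; of the two the class's rule lands nearer.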